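`o1[cH:3][cH:7][cH:5][cH:1]1.O=[N+]([O-])/[CH:8]=[CH:6]/C1CC1`

Two new bonds have to form here: C3-C8 closes, and C1-C6 closes. Nothing breaks outright, yet four other bonds change their order. C8-C6 drops to a single bond, C3-C7 drops to a single bond, C5-C1 drops to a single bond, and C7-C5 rises to a double bond.

Where do you find these atoms? One partner is `o1[cH:3][cH:7][cH:5][cH:1]1`, a five-membered ring in which the oxygen joins C1 and C3, while the way round the other side of the ring runs through C7 and C5. The other partner is `O=[N+]([O-])/[CH:8]=[CH:6]/C1CC1`, with the nitro group on C8 and the cyclopropyl group on C6. Follow the labels and you see what each new bond does: C3, next to the oxygen, takes up the carbon with the nitro group, and C1, also next to the oxygen, takes up the carbon with the cyclopropyl group. The whole change is `o1[cH:3][cH:7][cH:5][cH:1]1.O=[N+]([O-])/[CH:8]=[CH:6]/C1CC1>>O=[N+]([O-])[C@H:8]1[C@@H:3]2O[C@@H:1]([CH:5]=[CH:7]2)[C@@H:6]1C1CC1`. In the product the oxygen still joins C1 and C3, now as a bridge across a new six-membered carbon ring, and C5 and C7 share the one double bond left in that ring.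

What, then, is the fork? Both paths start from the same two molecules and make the same bonds, and at each transition state the reacting atoms form a ring of six atoms. They go by different names, endo and exo, and they end in different stereoisomers: `O=[N+]([O-])[C@@H]1[C@@H](C2CC2)[C@@H]2C=C[C@H]1O2` on the endo path and `O=[N+]([O-])[C@H]1[C@H](C2CC2)[C@@H]2C=C[C@H]1O2` on the exo path. That leaves three questions for you. How far has each new bond come at each transition state? How high is each barrier? And does anything in the geometry go along with the barrier?

You need one definition for the saddle points: bond orders are Wiberg bond orders in the IAO basis, at B3LYP-D3(BJ)/def2-SVP.

Start with the endo path. The optimised structure there has C3-C8 at 2.31 Å and C1-C6 at 1.93 Å at the endo transition state. Which of the two new bonds has come further? C1-C6 is further along than C3-C8 at the endo transition state.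

Now the exo path. Its optimised structure has C3-C8 at 2.24 Å and C1-C6 at 1.98 Å at the exo transition state. And which bond has come further here? At the exo transition state, C1-C6 is further along than C3-C8.

Where do the two saddle points stand along their paths? The transition state is central in both paths. And how do the two new bonds share out the change? In the calculation, the two paths are about the same in the share of its change in bond order that C3-C8 has made and the share of its change in bond order that C1-C6 has made, all at the transition state.

How high are the barriers? Energies are given in electronic energy at ωB97M-V/def2-TZVP//B3LYP-D3(BJ)/def2-SVP in the gas phase, unless something else is named, and a barrier is counted from the separated molecules. The calculation has it like this: from the exo path to the endo path the barrier in electronic energy above the separated molecules at ωB97M-V/def2-TZVP//B3LYP-D3(BJ)/def2-SVP in the gas phase goes down by 1.7 kcal/mol, from 20.4 kcal/mol to 18.7 kcal/mol. For the fork you set out with, the endo path is favoured over the exo path, of the paths computed.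

Do the two products differ in energy? Computed for both sides, the reaction energy in electronic energy between the separate, relaxed molecules of the two sides at ωB97M-V/def2-TZVP//B3LYP-D3(BJ)/def2-SVP in the gas phase on the exo path, -12.8 kcal/mol, and that on the endo path, -13.6 kcal/mol, are about the same.

Read off the geometry calculation itself, the barrier in electronic energy above the separated molecules at B3LYP-D3(BJ)/def2-SVP in the gas phase on the exo path, 17.9 kcal/mol, is higher than that on the endo path, 15.7 kcal/mol.

Now set the two saddle points side by side, one bond at a time. What about the bond to the carbon with the nitro group? C3-C8 at the exo transition state, 2.24 Å, is shorter than that bond at the endo transition state, 2.31 Å. And the bond to the carbon with the cyclopropyl group? C1-C6 at the exo transition state, 1.98 Å, is longer than that bond at the endo transition state, 1.93 Å.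

Does the barrier go along with the C3-C8 distance at the transition state?

In this pair the lower barrier in electronic energy above the separated molecules at ωB97M-V/def2-TZVP//B3LYP-D3(BJ)/def2-SVP in the gas phase goes with the longer C3-C8 distance at the transition state.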